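Two methyl groups, one trifluoroacetyl group and two trifluoromethyl groups sit on the reacting atoms of the step `C/[N:9]=[N+:5](\C)[N-:1]C(=O)C(F)(F)F.FC(F)(F)[C:4]#[C:2]C(F)(F)F>>C[N:9]1[N:5](C)[N:1](C(=O)C(F)(F)F)[C:2](C(F)(F)F)=[C:4]1C(F)(F)F`.

The step drawn here, read from left to right, is a 1,3-dipolar cycloaddition of an azimine to an alkyne.

What does the azimine carry? The azimine is `C/[N:9]=[N+:5](\C)[N-:1]C(=O)C(F)(F)F`, a chain of three nitrogen atoms: N9, N5 and N1. N9 bears a methyl group and is drawn with a double bond to N5. N5, the middle atom, bears the second methyl group and a formal positive charge. N1 bears a formal negative charge and the trifluoroacetyl group. The carbonyl carbon of that group is bonded directly to N1 and carries a trifluoromethyl group of its own.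

What does the alkyne carry? The alkyne is `FC(F)(F)[C:4]#[C:2]C(F)(F)F`. C4 and C2 are joined by a triple bond, and each of them bears one trifluoromethyl group. Neither carbon has a hydrogen on it. The two ends of this molecule are drawn alike, whereas the two ends of the nitrogen chain differ: a methyl group on N9, the trifluoroacetyl group on N1.

Which atoms are joined? The two ends of the chain each meet one carbon of the alkyne. N9 meets C4, and N1 meets C2. Two bonds form, N9-C4 and N1-C2, and no bond breaks as drawn.

What happens to the bonds already present? N9-N5 drops to a single bond. C4-C2 drops from a triple bond to a double bond. N5-N1 is drawn as a single bond on both sides of the reaction. The formal charges on N5 and N1 stand in the azimine alone, and the product is drawn with none.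

What comes out? The product is `C[N:9]1[C:4](C(F)(F)F)=[C:2](C(F)(F)F)[N:1](C(=O)C(F)(F)F)[N:5]1C`, a ring of five atoms with three nitrogens in a row and the two carbons joined by a double bond. Every group stays on the atom that bore it: methyl on N9 and on N5, trifluoroacetyl on N1, trifluoromethyl on C2 and on C4.

What do the reacting atoms form at the saddle point? There N9, N5, N1, C2 and C4 form a ring of five atoms.

At B3LYP-D3(BJ)/def2-SVP in the gas phase: electronic energies, counted from the complex of the two partners; a bond's progress is the share made of its change in Wiberg bond order between the path's two ends.

10.0 kcal/mol up to the saddle point, -58.5 kcal/mol from end to end of the path.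

The saddle point in numbers: N9-C4 2.20 Å (bond order 0.31) and N1-C2 2.11 Å (bond order 0.32).

On the mean the two forming bonds have come 30% of their way at the saddle point; the 158 steps of its class computed alike show a median of 30%, eight of ten between 28% and 32%: this step lies inside that span.

Halved at the median of their reaction energies, -51.5 kcal/mol, these steps show a median of 29% at the saddle points of the more downhill half and of 30% in the other half: within a point of each other: in this class the two halves do not part; this step is of the more downhill half.

Taken class by class, 87 classes computed alike: the classes' saddle points lie at a median of 27% in the third with the most downhill median reaction energies (-107.9 kcal/mol to -31.5 kcal/mol), 39% in the middle third, 51% in the third at the uphill end (-9.5 kcal/mol to +39.7 kcal/mol); this step's class, at -51.5 kcal/mol, belongs to the first third; for related steps textbooks know this direction, the more downhill the earlier the saddle point, as the Hammond postulate.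

Within 2 points of the median of this step's class: there lie eight of ten or more of its steps, and so much a next step of the class has to allow for.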